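Two bonds have to be made in `CC(=O)[C:5]#[N+:6][O-:4].C[C:8]#[C:9]C1CCC1>>CC(=O)[c:5]1[n:6][o:4][c:8](C)[c:9]1C1CCC1`: C5-C9 and O4-C8. No atom leaves: everything in both partners ends up in one molecule.

Take the left partner, `CC(=O)[C:5]#[N+:6][O-:4]`. C5 carries an acetyl group and is triply bonded to N6, and N6 is bonded to O4; the formal plus charge sits on N6 and the formal minus charge on O4. The right partner, `C[C:8]#[C:9]C1CCC1`, is an alkyne with a methyl group on C8 and a ring of four carbons on C9. So C5 has to connect with C9, and O4 with C8.

In the drawn product, `CC(=O)[c:5]1[n:6][o:4][c:8](C)[c:9]1C1CCC1`, O4, N6, C5, C9 and C8 make up a ring of five atoms. The acetyl group stays on C5, the ring of four carbons on C9 and the methyl group on C8. C5-N6 and C9-C8, triple bonds on the left, are ring bonds on the right. N6-O4 is part of the new ring as well.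

Three things stay open from the drawing alone: the height of the barrier, the place of the transition state on the path, and the order in which the bonds change.

The step drawn here, read from left to right, is a 1,3-dipolar cycloaddition of a nitrile oxide to an alkyne.

What follows is electronic energy at B3LYP-D3(BJ)/def2-SVP in the gas phase, with each barrier counted from the complex of the two partners, wherever nothing else is named. Charges are IAO charges and bond orders are Wiberg bond orders in the IAO basis.

Now the path, starting from the reactant end. The atoms to watch are C5 and C9, and O4 and C8. 1% of the way along the stretch of the path in which the bonds change, the electronic energy at B3LYP-D3(BJ)/def2-SVP in the gas phase lies 12.8 kcal/mol above the complex of the two partners; C5-C9 measures 2.53 Å (bond order 0.07), O4-C8 measures 2.64 Å (0.05).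

Where does the transition state lie? The transition state is reached at 21% of the stretch of the path in which the bonds change. How high is it? The climb comes out as a barrier of 16.3 kcal/mol above the complex of the two partners, in electronic energy at B3LYP-D3(BJ)/def2-SVP in the gas phase. Beside it, the calculation gives a barrier of 19.3 kcal/mol above the complex of the two partners, in electronic energy at ωB97M-V/def2-TZVP//B3LYP-D3(BJ)/def2-SVP in the gas phase. The path runs in one stage.

How far have the two forming bonds come at the transition state? At the transition state the two forming bonds stand, on average, at 17% of their change in bond order; under 40% counts as early and over 60% as late, so it is early; the per cent of the stretch measures something else, the place on the way.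

Do C5-C9 and O4-C8 change together or one after the other? Along the path C5-C9 changes before O4-C8. C5-C9 has made half of its change by 43% of the stretch of the path in which the bonds change, and O4-C8 has made half of its change by 59% of that stretch.

Look again at C5-C9 and O4-C8, now past the transition state. 76% of the way along the stretch of the path in which the bonds change, the electronic energy at B3LYP-D3(BJ)/def2-SVP in the gas phase lies 30.5 kcal/mol below the complex of the two partners; C5-C9 measures 1.58 Å (bond order 1.01), O4-C8 measures 1.81 Å (0.75). At 76% of that stretch the path is not yet at its end: the energy there lies 44.0 kcal/mol above the minimum at the product end of the path. The calculation gives a reaction energy that comes to -74.5 kcal/mol between the minima at the two ends of the path, in electronic energy at B3LYP-D3(BJ)/def2-SVP in the gas phase.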